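`n1c2c(NC(=O)c3c([c:7]c(cc3)C)OC[CH:8]=[CH2:5])cccc2ccc1`

Notes to self on this step. C7 is the radical carbon of the benzene ring, flanked by the methyl-bearing carbon and the oxygen-bearing carbon: `n1c2c(NC(=O)c3c([c:7]c(cc3)C)OC[CH:8]=[CH2:5])cccc2ccc1>>[CH:8]1[CH2:5][c:7]2c(C)ccc(C(=O)Nc3cccc4c3nccc4)c2OC1`. The oxygen carries an allyl group, in which C8 is the inner alkene carbon and C5 the terminal methylene end. The ring carbon on the other side of the oxygen-bearing carbon carries the amide to the quinoline. C5-C7 is the new bond, C5-C8 falls to a single bond, and C8 carries the radical in the product. As drawn, the step is a closure of a six-membered ring by an aryl radical on an allyl group.

The forecaster pictured the aryl radical as very reactive and localized. It reasoned that a strong carbon-carbon bond would form at the cost of a pi bond, so the transition state should be early. The forecaster expected a long forming bond and little change in the alkene. It argued that the short tether of oxygen and one methylene group would add a cost, since C5 would have to reach the radical lobe in the plane of the ring. It expected the radical on C8 to give a little extra driving force, but it thought that this would only partly offset the cost. The forecaster mistook the methyl group, which is ortho to C7, for a remote one, and judged it to have almost no influence. It thought the ring constraint should compress the forming bond slightly.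

Now the geometry. The reactant shows C5-C8 measuring 1.32 Å at the reactant end of the path. The saddle point has C5-C7 measuring 2.32 Å at the saddle, beside C5-C8 at 1.34 Å in the transition structure. The guess of 2.32 Å for C5-C7 came out right to the printed digit. The product has C5-C7 of length 1.51 Å at the path's product end, together with C5-C8 at 1.48 Å in the path's last minimum.

On to the energies: gas-phase electronic energy is meant, measured from the starting minimum. Structures and energies were taken from OrbMol v2, a neural network potential. For this ring closure the computation gives a barrier of 8.0 kcal/mol. The blind forecast of 7.5 kcal/mol for the barrier lay 0.5 kcal/mol too low. Comparing the two sides of the step, the computed result is a reaction energy of -38.0 kcal/mol from the first minimum to the last. The path began from a single initial conformer. The potential imitates ωB97M-V/def2-TZVPD.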